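Which bonds change in the step `C[O:5][CH2:7][CH:1](C)C>>C[O+:5]=[CH-:7].C[CH2:1]C`, where does its barrier lie among those of its class, and what is to be allowed for on a next step of that class? The reactant `C[O:5][CH2:7][CH:1](C)C` is an ether. O5 carries a methyl group on one side and C7 on the other. C7 is a methylene carbon, with H7 and one unnamed hydrogen, and its remaining bond runs to C1. C1 is a methine carbon carrying two methyl groups and one hydrogen, a branch point directly next to the carbon that holds the oxygen. The products are `[CH-]=[O+]C` and propane, `CCC`, and the five carbon atoms of the ether divide between them as two and three. The step turns one molecule into two. By its class are meant the steps of two public data sets, computed anew, that share its pattern of bonds formed, broken and changed in order between the same elements.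

In this step one bond forms and two bonds break. C1-H7 forms. C7-H7 breaks, and C7-C1 breaks, the one carbon-carbon bond of the ether that changes. O5-C7 rises to a double bond. At the saddle point C1, H7 and C7 make up a ring of three atoms, and O5-C7 lies outside that ring. The methyl group on O5 and the two methyl groups on C1 take no part in these changes of bond. In the two-carbon product, C7 bears a single hydrogen and a formal negative charge, and O5 bears a formal positive charge beside its methyl group. In propane, C1 is the central carbon, now with two hydrogens beside its two methyl groups.

Barriers from the minimum at the reactant end of the path, in electronic energy, in the gas phase, on geometries optimised at B3LYP-D3(BJ)/def2-SVP. From M06-2X/def2-TZVP to ωB97M-V/def2-TZVP this step's barrier goes from 86.7 kcal/mol to 86.2 kcal/mol: by -0.5 kcal/mol. Over 223 steps of the class, computed alike, that change has a median of -0.8 kcal/mol; its middle eight tenths run from -2.2 kcal/mol to -0.2 kcal/mol: this step lies inside that span. A next step of this class computed alike: its barrier at M06-2X/def2-TZVP plus the class's median, give or take 1.4 kcal/mol, is what to expect at ωB97M-V/def2-TZVP: it held in eight of ten or more of these steps. For this step the sum is 85.9 kcal/mol and the barrier at ωB97M-V/def2-TZVP 86.2 kcal/mol: 0.3 kcal/mol apart, within the allowance; without the median added the miss is 0.5 kcal/mol; this step is one of the 223 steps counted.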